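`O=[c:1]1[o:4][n:8][c:6](-[c:7]2ccccc2Cc2ccccc2)[o:9]1`

Both reactions start from the same five-membered ring of C1, O4, N8, C6 and O9, with a carbonyl oxygen on C1 and a benzene ring joined through C7 to C6. Both end in carbon dioxide and an aryl isocyanate: `O=[c:1]1[o:4][n:8][c:6](-[c:7]2ccccc2Cc2ccccc2)[o:9]1>>O=[C:1]=[O:4].c1ccc(Cc2cccc[c:7]2[N:8]=[C:6]=[O:9])cc1`. In this one step C7-N8 forms, while C7-C6, N8-O4 and C1-O9 break. C6-O9 rises to a double bond and O4-C1 rises to a double bond. The aryl carbon C7 passes from C6 to N8.

One group differs. On the benzene carbon next to C7, the benzyl member carries a benzyl group and the bromo member a bromine atom; the reactant of the bromo member is `O=[c:1]1[o:4][n:8][c:6](-[c:7]2ccccc2Br)[o:9]1`. The group therefore stands on no atom of the reacting set, but directly beside C7, an atom where one bond forms and another breaks. What does this exchange do to the barrier? Does it shift how far each bond has come at the transition state, and does it alter where the step ends?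

For the energies, the level is ωB97M-V/def2-TZVP//B3LYP-D3(BJ)/def2-SVP in the gas phase and the energies are given in electronic energy, unless something else is named; a barrier is counted from the reactant at its lowest located minimum. From the benzyl member to the bromo member the barrier in electronic energy above the reactant at its lowest located minimum at ωB97M-V/def2-TZVP//B3LYP-D3(BJ)/def2-SVP in the gas phase goes down by 1.5 kcal/mol, from 42.7 kcal/mol to 41.2 kcal/mol.

Now the two transition states, for which the bond orders are of Wiberg's kind, in the IAO basis and the charges are IAO charges, at B3LYP-D3(BJ)/def2-SVP. The transition state is central in both members. The group stands beside C7. The next bonds to ask about are C7-N8 and C7-C6. How do these two stand against each other? In the calculation, at the transition state of the benzyl member, C7-C6 and C7-N8 are about equally far along. Likewise, at the transition state of the bromo member, C7-C6 and C7-N8 are about equally far along.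

Then come the two ring bonds N8-O4 and C1-O9. How does each stand against the bonds at C7? For N8-O4, at the transition state of the benzyl member, N8-O4 is further along than C7-N8, and at the transition state of the benzyl member, N8-O4 is further along than C7-C6. The other member gives this: N8-O4 is further along than C7-N8 at the transition state of the bromo member, and at the transition state of the bromo member, N8-O4 is further along than C7-C6. For C1-O9, C1-O9 is further along than C7-N8 at the transition state of the benzyl member, and at the transition state of the benzyl member, C7-C6 is less advanced than C1-O9. In the other member, at the transition state of the bromo member, C7-N8 is less advanced than C1-O9, and C1-O9 is further along than C7-C6 at the transition state of the bromo member.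

Set side by side, the two members are about the same in the share of its change in bond order that C7-N8 has made, the share of its change in bond order that C7-C6 has made, the share of its change in bond order that N8-O4 has made, the share of its change in bond order that C1-O9 has made, the charge on C7, the charge on C6, the charge on N8, the charge on C1 and the charge on O9, all at the transition state. O4 sits between N8 and C1, and the computed structures have a charge of -0.32 e on O4 at the transition state of the benzyl member, beside a charge of -0.30 e on O4 at the transition state of the bromo member.

Where does the step end in each case? In the computed energies, the reaction energy in electronic energy between the separate, relaxed molecules of the two sides at ωB97M-V/def2-TZVP//B3LYP-D3(BJ)/def2-SVP in the gas phase for the bromo member, -43.3 kcal/mol, is lower than that for the benzyl member, -38.9 kcal/mol. Finally, in the calculation, the barrier in electronic energy above the reactant at its lowest located minimum at B3LYP-D3(BJ)/def2-SVP in the gas phase for the benzyl member, 38.3 kcal/mol, and that for the bromo member, 38.8 kcal/mol, are about the same.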